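`Fc1cccc([N:4]=[N+:2]=[N-:8])c1.N#C[C:3](C#N)=[CH2:7]>>N#C[C:3]1(C#N)[N:8]=[N:2][N:4](c2cccc(F)c2)[CH2:7]1`

`N#CC[N:4]=[N+:2]=[N-:8].N#C[C:3](C#N)=[CH2:7]>>N#CC[N:4]1[N:2]=[N:8][C:3](C#N)(C#N)[CH2:7]1`

Taken from left to right as drawn, the one reaction is a 1,3-dipolar cycloaddition of an azide to an alkene and so is the other.

Both reactions have the same alkene on the left-hand side, in which C3 carries two cyano groups and C7 is the methylene end, and each pairs it with an azide whose three nitrogens are bonded in the sequence N4, N2, N8. The left-hand side of the 3-fluorophenyl member holds 3-fluorophenyl azide and this alkene as two separate molecules; the left-hand side of the cyanomethyl member holds cyanomethyl azide and the alkene. The right-hand side of each member holds one molecule, with a ring of five atoms: C3, N8, N2, N4 and C7. Two bonds appear on the right-hand side that the left-hand side lacks: N4-C7 forms, and N8-C3 forms. C7-C3 drops to a single bond. No pair of bonded atoms comes apart. The left-hand side carries a positive formal charge on N2 and a negative one on N8; the right-hand side carries neither, and the one double bond of its ring lies between N8 and N2, with N4 joined by single bonds to N2 and C7. The one group that is changed stands on N4 on both sides of each reaction, directly on an atom whose bonds change. In the 3-fluorophenyl member it is a phenyl ring joined to N4 through a ring carbon, with fluorine at the meta position. In the cyanomethyl member it is a methylene carbon joined to N4 and bearing a cyano group.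

What is compared throughout is the electronic reaction energy in the gas phase; two reaction energies within 1.0 kcal/mol of each other are too close to call; otherwise the more negative one is named as the lower; a reaction energy is, for both members, the difference between the separate, relaxed molecules of the two sides, left-hand side subtracted from right-hand side; the same structures, those optimised at B3LYP-D3(BJ)/def2-SVP, are used at both levels. For the reaction energy at M06-2X/def2-TZVP the calculation returns -16.7 kcal/mol for the 3-fluorophenyl member and -18.4 kcal/mol for the cyanomethyl member: a difference of 1.7 kcal/mol, and the cyanomethyl member lies lower. At ωB97M-V/def2-TZVP the 3-fluorophenyl member shows a reaction energy of -20.4 kcal/mol, the cyanomethyl member one of -22.1 kcal/mol; the difference comes to 1.7 kcal/mol, and the lower value belongs to the cyanomethyl member. Subtracting the 3-fluorophenyl member's reaction energy from the cyanomethyl member's gives the energy of a formal exchange: the cyanomethyl member's reaction forwards, the 3-fluorophenyl member's backwards. Between M06-2X/def2-TZVP and ωB97M-V/def2-TZVP the shifts in reaction energy are -3.7 kcal/mol for the 3-fluorophenyl member, -3.7 kcal/mol for the cyanomethyl member; the difference is -1.7 kcal/mol both times: unchanged to the tenth. Within the class (490 counted pairs from 505 reactions), this change of level shifts a reaction energy by 3.4 kcal/mol and the difference within a pair by 0.2 kcal/mol, median sizes; in eight pairs out of ten the difference changes by at most 0.4 kcal/mol; ranking is possible at M06-2X/def2-TZVP for 333 pairs: at ωB97M-V/def2-TZVP the ranking comes out the same in 317, opposite in none, too close to call in 16; that count includes this pair. On a further pair from this class, take the difference at ωB97M-V/def2-TZVP to be its value at M06-2X/def2-TZVP: within 0.4 kcal/mol of that value eight times out of ten; in 317 of the 333 ranked pairs the lower member stays the same; single reaction energies are shifted at least twice as much, 3.4 kcal/mol against 0.2 kcal/mol in the median; what is measured is the change of level, not the error of either level. The rule holds exactly here: the difference is the same to the tenth at both settings; the ranking is the same both times: the cyanomethyl member lies lower at M06-2X/def2-TZVP and at ωB97M-V/def2-TZVP.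

How often such an estimate holds was counted on some computed cases of the class; for further cases it may hold less often.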